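`C[CH:7](C)O.C=[CH:2][NH:8]N`

Take the bonds C7-C2, H7-N8, C7-H7 and N8-C2: these are the ones you have to make or break in `C[CH:7](C)O.C=[CH:2][NH:8]N>>C=[CH:2][C:7](C)(C)O.N[NH2:8]`. This step is classed by the bonds that change in it: a carbon-carbon bond forms, a hydrogen-nitrogen bond forms, a carbon-hydrogen bond breaks and a carbon-nitrogen bond breaks; the other members are steps that start from two molecules, taken from a public data set and computed anew, that share this pattern. Membership goes by the changing bonds and by which of them share an atom, not by what else the molecules bear; the largest member has 10 non-hydrogen atoms.

What are you looking at on the left? One molecule is isopropanol, `C[CH:7](C)O`: its central carbon, C7, carries two methyl groups, a hydroxyl group and the hydrogen H7. The other is vinylhydrazine, `C=[CH:2][NH:8]N`. Its C2 is the inner carbon of the vinyl group: it has a double bond to a terminal methylene, one hydrogen of its own and a single bond to N8. N8 in turn carries one hydrogen and the terminal amino group. What does the step ask of these atoms? C7 gives up H7 to N8, and N8 gives up C2 to C7. And at the saddle point? There C7, H7, N8 and C2 form a ring of four atoms. What comes out? The new C7-C2 bond puts the vinyl group on C7, which now bears that group, two methyl groups and the hydroxyl group: you have the tertiary alcohol `C=[CH:2][C:7](C)(C)O`. The new H7-N8 bond gives N8 two hydrogens, and you have hydrazine, `NN`.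

Gas phase, electronic energies, barriers from the separated molecules; the geometries come from B3LYP-D3(BJ)/def2-SVP. 75.8 kcal/mol at B3LYP-D3(BJ)/def2-SVP, 80.9 kcal/mol at ωB97M-V/def2-TZVP: this step's barrier moves by +5.1 kcal/mol between the two. That move has a median of +4.6 kcal/mol in its class (130 steps computed alike) and runs from +3.1 kcal/mol to +6.4 kcal/mol in eight of ten: this step lies inside that span. The barrier at ωB97M-V/def2-TZVP of a next step computed alike is estimated by its barrier at B3LYP-D3(BJ)/def2-SVP with the class's median added, give or take 1.8 kcal/mol: it held in eight of ten or more of these steps. If nothing is added, this step's barrier at B3LYP-D3(BJ)/def2-SVP is 5.1 kcal/mol off the one at ωB97M-V/def2-TZVP; with the median added the sum reads 80.4 kcal/mol and misses by 0.5 kcal/mol: within the allowance. This step belongs to the 130 steps counted.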